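Look at which groups sit around the reacting atoms, and read them straight off the drawing: `C[B:5](C)[CH2:9]/[CH:8]=[CH:6]\c1ccncc1>>C[B:5](C)[C@@H:6](c1ccncc1)[CH:8]=[CH2:9]`. As drawn, from left to right, this step is a 1,3-borotropic shift of an allylboron compound. What sits on boron in the reactant? You see B5 carrying two methyl groups and, as its third partner, the methylene carbon C9. The neighbour of C9 is C8, and C8 is joined by a double bond to C6. And what sits on C6? You find one hydrogen and a pyridine ring, attached through the ring carbon opposite the nitrogen. Your reactant is a chain of three carbons with the dimethylboryl group at one end and the pyridine ring at the other. Now turn to the product side. Here the dimethylboryl group and the pyridine ring share one carbon, C6, and that carbon also carries a vinyl group. Which bonds differ between the two sides? B5-C6 is the new bond, and B5-C9 is lost. C8-C6 drops to a single bond, and C9-C8 rises to a double bond. What does C6 carry in the product? It has four different partners: boron, hydrogen, the pyridine ring and C8. It is a stereocentre, and the drawing gives it one defined configuration. All energies are electronic energies in the gas phase; by reaction energy is meant the difference between the reactant and the product, each at its lowest located minimum; both levels are run on one set of geometries, from B3LYP-D3(BJ)/def2-SVP. At B3LYP/def2-SVP this step's reaction energy is 5.5 kcal/mol; at B3LYP-D3(BJ)/def2-SVP it is 4.5 kcal/mol; that is a shift of -1.0 kcal/mol. For this class (211 counted steps), the shift has its median at -1.9 kcal/mol; -2.9 kcal/mol to -0.8 kcal/mol holds eight of ten; among those counted, this step lies inside that span. On a further step of the class, the reaction energy at B3LYP-D3(BJ)/def2-SVP is estimated as the one at B3LYP/def2-SVP less 1.9 kcal/mol; 1.1 kcal/mol is the margin, that span's farthest reach from its median; what the margin covers is the shift's spread among the counted steps, not the error of either level. On this step: 5.5 kcal/mol less 1.9 kcal/mol gives 3.6 kcal/mol, where B3LYP-D3(BJ)/def2-SVP gives 4.5 kcal/mol; the difference, 0.9 kcal/mol, is inside the margin.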